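The hydrogen member: `[CH:1]#[N+:8][S-:7].CS[CH:2]=[CH2:5]>>CS[C@H:2]1[CH:1]=[N:8][S:7][CH2:5]1`. The 2-fluorophenyl member: `Fc1ccccc1[C:1]#[N+:8][S-:7].CS[CH:2]=[CH2:5]>>CS[C@@H:2]1[C:1](c2ccccc2F)=[N:8][S:7][CH2:5]1`. As drawn, from left to right, either reaction is a 1,3-dipolar cycloaddition of a nitrile sulfide to an alkene.

Both members use the same alkene, methyl vinyl sulfide, whose methylsulfanyl group stands on C2 and whose other alkene carbon, C5, is a terminal methylene. Both dipoles contain the three-atom chain C1, N8, S7, drawn with a triple bond C1-N8, a formal positive charge on N8 and a formal negative charge on S7. Two bonds form in each reaction: C1-C2 joins the carbon end of the dipole to the substituted alkene carbon, and S7-C5 joins its sulfur end to the methylene carbon. No bond breaks. C2-C5 drops to a single bond, and C1-N8, triple in the dipole, is drawn double in the product. The one group that is changed stands on C1: the hydrogen member carries a hydrogen atom there, the 2-fluorophenyl member a benzene ring with fluorine on the ring carbon next to the point of attachment. C1 is itself a reacting atom, one end of the new bond C1-C2. Each product is a five-membered ring of C1, N8, S7, C5 and C2, uncharged as drawn. In it, C2 bears the methylsulfanyl group and is a stereocentre.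

No lower barrier is named where the two lie within 1.0 kcal/mol; all barriers here are electronic energies in the gas phase; no structure is optimised anew for either level: the geometries are those of B3LYP-D3(BJ)/def2-SVP; the zero of both barriers is the separated molecules. The barriers at B3LYP-D3(BJ)/def2-SVP are 5.9 kcal/mol for the hydrogen member and 6.1 kcal/mol for the 2-fluorophenyl member: 0.2 kcal/mol apart, and so too close to call. The hydrogen member's barrier stands at 8.3 kcal/mol and the 2-fluorophenyl member's at 9.6 kcal/mol at B3LYP-D3(BJ)/def2-TZVP, a gap of 1.3 kcal/mol with the hydrogen member as the lower. Between B3LYP-D3(BJ)/def2-SVP and B3LYP-D3(BJ)/def2-TZVP the two barriers move by +2.4 kcal/mol (the hydrogen member) and +3.5 kcal/mol (the 2-fluorophenyl member); the 2-fluorophenyl member's barrier less the hydrogen member's makes a gap of +0.2 kcal/mol before the change and of +1.3 kcal/mol after, a move of 1.1 kcal/mol. Among 522 counted pairs that 364 reactions of the class form, barriers move by 2.7 kcal/mol in the median, gaps by 0.4 kcal/mol, each taken without its sign; in eight of ten pairs the gap moves by 0.8 kcal/mol at most; where the gap is called at B3LYP-D3(BJ)/def2-SVP, in 284 pairs, the order holds at B3LYP-D3(BJ)/def2-TZVP in 254, turns in none and is too close to call in 30; this pair is among those counted. With a further pair of the class in view, the gap at B3LYP-D3(BJ)/def2-SVP carries over to B3LYP-D3(BJ)/def2-TZVP as it is, within 0.8 kcal/mol in eight cases of ten; against a gap's 0.4 kcal/mol, a barrier's own median move is 2.7 kcal/mol: twice as much or more; these numbers leave aside how near either level comes to the truth. Worked on this pair: a move of 1.1 kcal/mol, beyond the allowance of 0.8 kcal/mol; the order of the two is too close to call at B3LYP-D3(BJ)/def2-SVP and called at B3LYP-D3(BJ)/def2-TZVP, with the hydrogen member the lower.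

How often such an estimate holds was counted on some computed cases of the class; for further cases it may hold less often.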